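`Brc1ccc([C:2]#[N+:8][CH-:3][C:9](C2CC2)=[O:6])cc1`

In the drawn step, a para-bromophenyl group is attached to C2 and a cyclopropyl group to the carbonyl carbon C9, and C3 carries one hydrogen: `Brc1ccc([C:2]#[N+:8][CH-:3][C:9](C2CC2)=[O:6])cc1>>Brc1ccc(-[c:2]2[o:6][c:9](C3CC3)[cH:3][n:8]2)cc1`. The step drawn here, read from left to right, is a ring closure of a C-acyl nitrile ylide to an oxazole. The reactant is an open-chain molecule in which a line of bonds runs from C2 through N8, C3 and C9 to O6. C2 and N8 share a triple bond, C3 and C9 a single bond, and C9 and O6 the double bond of a ketone carbonyl. Formal charges stand on two adjacent atoms: plus on N8 and minus on C3. The product is a neutral five-membered heterocycle with one oxygen and one nitrogen in the ring. Its new bond is C2-O6, which joins the two ends of that line of atoms and closes the ring. No drawn bond breaks. O6, a terminal carbonyl oxygen on the left, is a ring oxygen bonded to C2 and C9 on the right. C2-N8 is a triple bond in the reactant and a double bond in the product. C9-O6 drops to a single bond, and C3-C9 rises to a double bond. C2, with two bonded neighbours in the reactant, has three in the product, and N8 and C3 carry no formal charge there. Each reaction energy is the difference between the reactant and the product, each at its lowest located minimum: what the product side has, less what the reactant side has; the class is one in which one molecule becomes another; energies, geometries and harmonic frequencies alike come from B3LYP-D3(BJ)/def2-SVP, gas phase; the free energies refer to 298.15 K and to ideal gases at 1 atm each; by the entropy term is meant minus the temperature times the step's change of entropy: plus where entropy falls, minus where it rises. The electronic reaction energy of this step, -39.1 kcal/mol, becomes -34.5 kcal/mol in free energy: the correction amounts to +4.6 kcal/mol. Of this correction +1.4 kcal/mol is zero-point energy and thermal enthalpy and +3.2 kcal/mol the entropy term. Whatever the class, over 17,607 computed steps in which one molecule becomes another, the largest with 26 non-hydrogen atoms, the median of the corrections is +0.1 kcal/mol and four in five fall between -1.6 kcal/mol and +3.1 kcal/mol; where no class is known, the rule by the count of molecules adds nothing to the electronic reaction energy; keep a margin of 3.0 kcal/mol. Within the class, over 54 counted steps, the correction has its median at +4.0 kcal/mol; +2.9 kcal/mol to +4.7 kcal/mol holds four of five; the step told here stands inside that range. For a further step of the class: add 4.0 kcal/mol to its electronic reaction energy to obtain the one in free energy; margin 1.1 kcal/mol, that range's farthest reach from its median, which covers at least four in five of the counted steps; it is the correction's spread that the margin measures: how accurate the reaction energy is at this level is another matter. Worked on this step, the rule by the count of molecules keeps -39.1 kcal/mol; the calculation has -34.5 kcal/mol; the two lie 4.6 kcal/mol apart, outside the count's margin of 3.0 kcal/mol. The class's rule on this step: -39.1 kcal/mol plus 4.0 kcal/mol gives -35.1 kcal/mol, which lies 0.6 kcal/mol from the computed -34.5 kcal/mol, inside the class's margin of 1.1 kcal/mol; of the two the class's rule lands nearer. For steps of this kind the more reliable ωB97M-V/def2-TZVP puts the electronic reaction energy about 8 kcal/mol lower than B3LYP-D3(BJ)/def2-SVP does, which would make it about -47 kcal/mol for this step.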